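What could the forecaster see, and what could it not? It was given the drawn structures and the list of changing bonds, and it had no energy and no length from any calculation. The reaction as drawn is `C[C:6](O)([CH3:8])[C:4]1(C)[O:5][CH2:1]1>>C[C:6](O)=[C:4](C)[CH3:8].[O:5]=[CH2:1]`. The reactant holds a three-membered ring with one oxygen. The ring atoms are C4, O5 and C1. C4 also bears a methyl group and is joined to C6. C6 bears the hydroxyl group, one plain methyl group and the methyl carbon C8. Both ring bonds at C4 break: C4-O5 and C4-C1. O5 and C1 leave as `[CH2:1]=[O:5]`, with C1-O5 rising to a double bond. C6-C8 breaks and C4-C8 forms, which moves C8 from C6 to C4. C4-C6 rises to a double bond in `CC(C)=C(C)O`.

The forecaster reasoned that cutting two bonds at C4 while a methyl group bridges C6 and C4 would be costly. The forecaster argued that opening the ring and forming two pi bonds would repay only part of this. The hydroxyl group should be the only donor on hand, and the departing neutral carbonyl should be a poor leaving group. The forecaster inferred a figure for the barrier from that balance. The forecaster pictured C8 roughly midway between C6 and C4, and it guessed a length for C6-C8 typical of such a shift. The forecaster reasoned that opening the ring would loosen C4-O5 early. The forecaster concluded that the transition state would be central, with bond breaking advanced and the pi bonds still to form.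

Before any energy can be weighed, its terms have to be fixed: the level is ωB97M-V/def2-TZVP//B3LYP-D3(BJ)/def2-SVP in the gas phase and the energies are given in electronic energy, unless something else is named; a barrier is counted from the minimum at the reactant end of the path. How high is the climb? The calculation arrives at a barrier in electronic energy above the minimum at the reactant end of the path at ωB97M-V/def2-TZVP//B3LYP-D3(BJ)/def2-SVP in the gas phase that comes to 76.6 kcal/mol. The blind forecast of 65.0 kcal/mol for the barrier in electronic energy above the minimum at the reactant end of the path at ωB97M-V/def2-TZVP//B3LYP-D3(BJ)/def2-SVP in the gas phase came out 11.6 kcal/mol too low. How do the two ends of the path compare? The answer is a reaction energy of 6.1 kcal/mol in electronic energy between the minima at the two ends of the path at ωB97M-V/def2-TZVP//B3LYP-D3(BJ)/def2-SVP in the gas phase.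

Is the top of the climb a genuine saddle point, and what moves there? The optimised structure has a single imaginary frequency of 633i cm-1. C4-C8 makes up 46% of the stretching of the four forming and breaking bonds in the imaginary mode, and C4-O5 makes up 30% of the stretching of the four forming and breaking bonds in the imaginary mode.

Now the bridge of the methyl group, where a distance has to be checked. The computed geometry has C6-C8 measuring 1.53 Å at the reactant end of the path and C6-C8 measuring 1.98 Å at the transition state. The forecast of 1.95 Å for C6-C8 came out 0.03 Å too short, which counts as a hit. For the new bond of the shift, C4-C8 at the transition state, 1.85 Å, is shorter than C6-C8, 1.98 Å. What of the ring bond to oxygen? Two values frame it: C4-O5 measuring 1.43 Å at the reactant end of the path and C4-O5 measuring 2.16 Å at the transition state. The forecast of 2.05 Å for C4-O5 came out 0.11 Å too short, which counts as a hit. The remaining ring bond shows C4-C1 measuring 1.47 Å at the reactant end of the path and C4-C1 measuring 1.55 Å at the transition state.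

How much of each bond remains? Another term needs fixing: by bond order is meant the Wiberg bond order in the IAO basis, by charge the IAO charge, at B3LYP-D3(BJ)/def2-SVP. The ring oxygen carries -0.42 e on O5 at the reactant end of the path and -0.70 e on O5 at the transition state. In the two ring bonds at C4, the bond order of C4-C1 at the transition state, 0.90, is larger than that of C4-O5, 0.23. How far has each bond come? C4-O5 has covered 76% of the way to its product bond order at the transition state, and C6-C8 has covered 57% of the way to its product bond order. C4-C8 has covered 50% of the way to its product bond order, and C4-C1 has covered 9% of the way to its product bond order. Across the whole set, the four forming and breaking bonds have made 48% of their change in bond order on average. The blind forecast that the transition state would be central holds: this is a central transition state.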